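Reading `Br[C:8]([CH:6]=[CH2:7])=[CH2:9].Fc1cc(F)cc([CH:4]=[O:3])c1>>Fc1cc(F)cc([C@@H:4]2[CH2:7][CH:6]=[C:8](Br)[CH2:9][O:3]2)c1`, I have two bonds to make: C7-C4 and C9-O3. No bond breaks outright. C4-O3 drops to a single bond. C7-C6 drops to a single bond, and so does C8-C9. C6-C8 rises to a double bond. The bromine stays on C8, and the difluorophenyl ring stays on C4. Walking round the product, I count C4, C7, C6, C8, C9 and O3, so a ring of six atoms closes.

The step drawn here, read from left to right, is a hetero-Diels-Alder reaction of a diene with a heterodienophile.

Now I fix the structures. The saddle point and the minima on both sides were optimised at B3LYP-D3(BJ)/def2-SVP, and at the saddle point the reacting atoms form a ring of six atoms, exo in shape. Every other level here is a single point on those geometries. Here the level is B3LYP-D3(BJ)/def2-SVP in the gas phase, energies are told in electronic energy and a barrier is measured from the separated molecules, save where something else is named.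

Three questions stand open. What does each other level do to the barrier? How high is the barrier at each level? What reaction energy goes with each level?

I take the shifts one at a time, and I start with the dispersion term at the geometry's own level. At B3LYP-D3(BJ)/def2-SVP, in electronic energy, the D3(BJ) dispersion term lowers the barrier, counted from the separated molecules, by 8.0 kcal/mol. Next I change the basis set alone. Set against B3LYP-D3(BJ)/def2-SVP, B3LYP-D3(BJ)/def2-TZVP//B3LYP-D3(BJ)/def2-SVP raises the barrier, counted from the separated molecules, by 3.2 kcal/mol; both barriers are in electronic energy in the gas phase. Now I turn to a second functional and take its two basis sets one after another. Set against B3LYP-D3(BJ)/def2-SVP, M06-2X/6-31G(d)//B3LYP-D3(BJ)/def2-SVP raises the barrier, counted from the separated molecules, by 1.4 kcal/mol; both barriers are in electronic energy in the gas phase. The same functional on the other basis set comes next. Set against B3LYP-D3(BJ)/def2-SVP, M06-2X/def2-TZVP//B3LYP-D3(BJ)/def2-SVP raises the barrier, counted from the separated molecules, by 4.8 kcal/mol; both barriers are in electronic energy in the gas phase. A third functional remains, on the basis set of the geometry's own level. Set against B3LYP-D3(BJ)/def2-SVP, ωB97X-D/def2-SVP//B3LYP-D3(BJ)/def2-SVP raises the barrier, counted from the separated molecules, by 3.5 kcal/mol; both barriers are in electronic energy in the gas phase.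

That settles the shifts. Now I write down the barriers themselves, in the same order of levels, with the geometry's own level at the head. The barrier in electronic energy above the separated molecules in the gas phase, always with the saddle point and the minima on both sides as optimised at B3LYP-D3(BJ)/def2-SVP, comes to 21.7 kcal/mol at B3LYP-D3(BJ)/def2-SVP, 29.7 kcal/mol at B3LYP/def2-SVP, 24.9 kcal/mol at B3LYP-D3(BJ)/def2-TZVP, 23.1 kcal/mol at M06-2X/6-31G(d), 26.5 kcal/mol at M06-2X/def2-TZVP and 25.2 kcal/mol at ωB97X-D/def2-SVP.

Last come the two ends of the step, the separate molecules on the left and the ring on the right. I keep the same order. The calculation gives a -24.7 kcal/mol reaction energy in electronic energy between the separate, relaxed molecules of the two sides at B3LYP-D3(BJ)/def2-SVP in the gas phase. Next in line stands a -18.6 kcal/mol reaction energy in electronic energy between the separate, relaxed molecules of the two sides at B3LYP/def2-SVP//B3LYP-D3(BJ)/def2-SVP in the gas phase. Then comes a -18.3 kcal/mol reaction energy in electronic energy between the separate, relaxed molecules of the two sides at B3LYP-D3(BJ)/def2-TZVP//B3LYP-D3(BJ)/def2-SVP in the gas phase. The second functional on its first basis set has a -31.6 kcal/mol reaction energy in electronic energy between the separate, relaxed molecules of the two sides at M06-2X/6-31G(d)//B3LYP-D3(BJ)/def2-SVP in the gas phase. On its other basis set I note a -26.7 kcal/mol reaction energy in electronic energy between the separate, relaxed molecules of the two sides at M06-2X/def2-TZVP//B3LYP-D3(BJ)/def2-SVP in the gas phase. The third functional closes the list with a -31.2 kcal/mol reaction energy in electronic energy between the separate, relaxed molecules of the two sides at ωB97X-D/def2-SVP//B3LYP-D3(BJ)/def2-SVP in the gas phase.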